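The groups on the reacting atoms can be read straight from the two sides of the step: `CC[C:3]#[N+:1][N-:4]C.c1coc([CH:5]=[O:6])n1>>CC[C:3]1=[N:1][N:4](C)[C@@H:5](c2ncco2)[O:6]1`. The step drawn here, read from left to right, is a 1,3-dipolar cycloaddition of a nitrile imine to a carbonyl group. The left side holds two molecules. In the first, an ethyl group sits on C3, and C3 is drawn with a triple bond to N1. N1 carries a formal positive charge and is singly bonded to N4, which carries a formal negative charge and a methyl group. The second molecule is an aldehyde: C5 bears one hydrogen, a double bond to O6 and an oxazole ring, attached through the ring carbon that stands between the ring oxygen and the ring nitrogen. The right side holds one molecule, drawn with no formal charges. Its new bonds are C3-O6 and N4-C5, and they close a ring of five atoms: C3, N1, N4, C5 and O6. C3-N1, triple on the left, is drawn double on the right, and O6-C5 drops to a single bond. No connection between atoms is gone on the right. C5 is a stereocentre in the product, drawn as a single configuration, with hydrogen, the oxazole ring, N4 and O6 as its four substituents. Reaction energies are differences between the separate, relaxed molecules of the two sides; electronic energies in the gas phase are used throughout; the geometries come from B3LYP-D3(BJ)/def2-SVP and stay the same at both levels. From B3LYP-D3(BJ)/def2-SVP to B3LYP-D3(BJ)/def2-TZVP this step's reaction energy goes from -53.7 kcal/mol to -47.8 kcal/mol; the shift is +5.9 kcal/mol. For this class (67 counted steps), shifts run from +5.2 kcal/mol to +7.9 kcal/mol in eight cases of ten, with a median of +6.4 kcal/mol; among those counted, this step lies inside that span. For a further step of this class, the class's rule gives its reaction energy at B3LYP-D3(BJ)/def2-TZVP as the one at B3LYP-D3(BJ)/def2-SVP plus 6.4 kcal/mol, usually to within 1.5 kcal/mol (how far the span above reaches from its median); such a margin covers the move from one level to the other and says nothing of the error left at the second. This step by the rule: -53.7 kcal/mol plus 6.4 kcal/mol comes to -47.3 kcal/mol; at B3LYP-D3(BJ)/def2-TZVP the calculation gives -47.8 kcal/mol, 0.5 kcal/mol away, inside the margin.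

How often such an estimate holds was counted on some computed cases of the class; for further cases it may hold less often.

On the same geometries the more reliable ωB97M-V/def2-TZVP gives this step a reaction energy of -61.7 kcal/mol.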